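Exam question: for the reaction `N#CC[N:6]=[N+:5]=[N-:9].C=CC[CH:8]=[CH2:2]>>C=CC[C@@H:8]1[N:9]=[N:5][N:6](CC#N)[CH2:2]1`, which bonds are made and broken, and what barrier does this step have?

Two bonds have to be made, N6-C2 and N9-C8, and no bond breaks in the structures as drawn. N6-N5 drops to a single bond, and C2-C8 drops to a single bond.

The left side shows two partners. The azide `N#CC[N:6]=[N+:5]=[N-:9]` is a chain of three nitrogens, N6, N5 and N9, with a positive formal charge on N5 and a negative one on the terminal atom N9. N6 carries a methylene group, and that methylene carries the cyano group. The diene `C=CC[CH:8]=[CH2:2]` has two terminal double bonds joined through one methylene group. One of them, C2-C8, takes part in the step. The other passes through unchanged and stands in the allyl group on C8 in the product.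

The labels show how the partners are joined. N6, the nitrogen with the cyanomethyl group, bonds to C2, the methylene end of the reacting double bond. N9 bonds to C8, the carbon with the allyl group. The nitrogen chain therefore adds across C2-C8 through its two ends, and both new bonds form in the same step. At the saddle point the reacting atoms form a ring of five atoms.

The product `C=CC[C@H:8]1[CH2:2][N:6](CC#N)[N:5]=[N:9]1` contains a ring of five atoms as drawn, running C8, N9, N5, N6, C2 and back to C8: three nitrogens and two carbons. It bears no formal charges, and it has a double bond drawn between N5 and N9. N6 has three single bonds, to N5, to C2 and to its methylene group. C8 is a stereocentre in the drawn product, and the cyano group is untouched.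

Energies are electronic, at B3LYP-D3(BJ)/def2-SVP; the barrier is counted from the complex of the two partners; each number in a solvent rests on single points at the gas-phase geometries and is set against the gas phase; 0.5 kcal/mol or less counts as about the same.

For this step the calculation finds a barrier of 17.1 kcal/mol in the gas phase.

Acetonitrile raises the barrier by 0.5 kcal/mol in the conductor-like model and lowers it by 0.1 kcal/mol in SMD: both count as about the same as in the gas phase.

Toluene raises the barrier by 0.3 kcal/mol in the conductor-like model and lowers it by 0.3 kcal/mol in SMD: both count as about the same as in the gas phase.

Between the two solvents in the conductor-like model the barrier differs by 0.2 kcal/mol, which counts as about the same.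

By charge is meant the IAO charge.

The labelled atoms are the azide nitrogens N6, N5 and N9 and the diene carbons C2 and C8; at them N6-C2 and N9-C8 form, while N6-N5 and C2-C8 each drop to a single bond.

At the transition state the labelled atoms bear 0.27 e less charge, signs aside, than at the reactant end of the path.

In every 100 steps computed alike whose labelled atoms bear over 0.10 e less charge, signs aside, at the transition state, acetonitrile in the conductor-like model lowers the barrier in 31, raises it in 33 and leaves it about the same in 36: this step belongs to the 36 with about the same barrier; in SMD acetonitrile leaves this step's barrier about the same.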